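`C[Se][C@H]1C[C@:7]2(C)[N:3]=[CH:6][C@H:8]1[N:9]=[N:5]2>>C[Se][C@H]1C[C:7](C)=[N:3][CH:6]=[CH:8]1.[N:9]#[N:5]`

`COC(=O)[C@@:7]12C[C@H]([Se]C)[C@@H:8]([CH:6]=[N:3]1)[N:9]=[N:5]2>>COC(=O)[C:7]1=[N:3][CH:6]=[CH:8][C@@H]([Se]C)C1.[N:9]#[N:5]`

One class holds both reactions shown: taken from left to right as drawn, either one is a retro-Diels-Alder loss of dinitrogen from the bridged adduct of an azine and an alkene or allene.

The methyl member and the methoxycarbonyl member share one frame on the left-hand side: a bicycle with the bridgehead carbons C7 and C8, linked by three bridges of two atoms each. One bridge holds N5 and N9, a second holds N3 and C6, and the third holds a methylene carbon and the carbon that carries the methylselanyl group. The right-hand side of each reaction has two molecules: dinitrogen, made up of N5 and N9, and a six-membered ring of C7, N3, C6, C8 and the two carbons of the third bridge. The bonds C7-N5 and N9-C8 break. C7-N3 rises to a double bond, and C8-C6 rises to a double bond. C6-N3 drops to a single bond. N5-N9 rises to the triple bond of dinitrogen. The one group that is changed is the substituent on C7: a methyl group in the methyl member, a methoxycarbonyl group in the methoxycarbonyl member. On the left-hand side this group sits directly on an atom whose bonds change, the bridgehead C7, which is bonded to N3, N5 and the methylene carbon. On the right-hand side it sits on the same atom, now a ring carbon of the C7-N3 double bond.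

The four reaction energies are electronic energies, computed for the gas phase; either member's reaction energy is a difference between the separate, relaxed molecules of the two sides: right-hand side less left-hand side; which member has the lower, that is the more negative, reaction energy is said only for differences above 1.0 kcal/mol; the four numbers rest on the structures optimised at B3LYP-D3(BJ)/def2-SVP. At B3LYP-D3(BJ)/def2-SVP the methyl member shows a reaction energy of -35.9 kcal/mol, the methoxycarbonyl member one of -38.3 kcal/mol, so that the methoxycarbonyl member lies 2.4 kcal/mol lower. For the reaction energy at ωB97M-V/def2-TZVP the calculation returns -38.0 kcal/mol for the methyl member and -38.9 kcal/mol for the methoxycarbonyl member: a difference of 0.9 kcal/mol, too close to call. On paper, the methoxycarbonyl member's reaction forwards and the methyl member's backwards add up to an exchange, whose energy is the methoxycarbonyl member's reaction energy less the methyl member's. Between B3LYP-D3(BJ)/def2-SVP and ωB97M-V/def2-TZVP the shifts in reaction energy are -2.1 kcal/mol for the methyl member, -0.6 kcal/mol for the methoxycarbonyl member; the difference was -2.4 kcal/mol and becomes -0.9 kcal/mol: a change of 1.5 kcal/mol. Within the class (416 counted pairs from 385 reactions), a reaction energy shifts by 3.1 kcal/mol in the median, a difference by 0.2 kcal/mol (sizes only); eight in ten differences change by 0.5 kcal/mol at most; 191 pairs can be ranked at B3LYP-D3(BJ)/def2-SVP, and at ωB97M-V/def2-TZVP the ranking is unchanged in 168, reversed in none and lost, as too close, in 23; this pair is one of the pairs counted for the class. If a further pair from the class is to be judged, carry the difference at B3LYP-D3(BJ)/def2-SVP over unchanged; eight times out of ten the difference at ωB97M-V/def2-TZVP lies within 0.5 kcal/mol of that; of the 191 ranked pairs the ranking survives in 168; a difference changes by 0.2 kcal/mol in the median, a reaction energy on its own shifts by 3.1 kcal/mol: at least twice as much; the 0.5 kcal/mol reflects how the differences scatter, not how accurate either level is. This pair: a change of 1.5 kcal/mol in the difference, outside the 0.5 kcal/mol that covers eight pairs in ten; the ranking that can be given at B3LYP-D3(BJ)/def2-SVP, with the methoxycarbonyl member lower, is too close to call at ωB97M-V/def2-TZVP.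

How often such an estimate holds was counted on some computed cases of the class; for further cases it may hold less often.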